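Exam question: for the step `Fc1cc(F)cc([C:5](=[O:4])[CH2:1][SiH3:6])c1>>Fc1cc(F)cc([C:5]([O:4][SiH3:6])=[CH2:1])c1`, how high is the barrier at each of three levels of theory, and how far does each number lie from the value at the level of the geometry?

Answer: in the reactant `[O:4]=[C:5]([CH2:1][SiH3:6])c1cc(F)cc(F)c1`, the methylene carbon C1 carries the silyl group through Si6, and the silicon also bears three hydrogens. C1 is bonded to the carbonyl carbon C5, which holds O4 and a phenyl ring with two fluorine atoms, each meta to C5. The atoms C1, C5 and O4 form a chain, and the silyl group stands at its carbon end. In the product `[CH2:1]=[C:5]([O:4][SiH3:6])c1cc(F)cc(F)c1`, the silyl group stands at the oxygen end. Si6-O4 forms and Si6-C1 breaks. C1-C5 rises to a double bond, and C5-O4 drops to a single bond. The ring and its fluorine atoms keep their bonds as drawn.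

The step drawn here, read from left to right, is a 1,3-shift of a silyl group from carbon to oxygen.

The saddle point and the minima on both sides were optimised at B3LYP-D3(BJ)/def2-SVP, and every other level is a single point on those geometries. Two questions are open: how high is the barrier at each level, and how large is the shift from the geometry's own level?

The level is B3LYP-D3(BJ)/def2-SVP in the gas phase, the energies are given in electronic energy and a barrier is counted from the reactant at its lowest located minimum, unless something else is named. For this silyl shift, the calculation gives a barrier of 31.1 kcal/mol above the reactant at its lowest located minimum, in electronic energy at B3LYP-D3(BJ)/def2-SVP in the gas phase. Between the two end structures lies a -5.2 kcal/mol reaction energy between the reactant and the product, each at its lowest located minimum, in electronic energy at B3LYP-D3(BJ)/def2-SVP in the gas phase.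

For the step, the first single point yields a barrier of 29.9 kcal/mol above the reactant at its lowest located minimum, in electronic energy at M06-2X/6-31G(d)//B3LYP-D3(BJ)/def2-SVP in the gas phase. The end structures are separated by a -6.1 kcal/mol reaction energy between the reactant and the product, each at its lowest located minimum, in electronic energy at M06-2X/6-31G(d)//B3LYP-D3(BJ)/def2-SVP in the gas phase. In electronic energy in the gas phase, the change from B3LYP-D3(BJ)/def2-SVP to M06-2X/6-31G(d)//B3LYP-D3(BJ)/def2-SVP lowers the barrier, counted from the reactant at its lowest located minimum, by 1.2 kcal/mol.

With the second single point, the saddle point stands at a barrier of 28.1 kcal/mol above the reactant at its lowest located minimum, in electronic energy at M06-2X/def2-TZVP//B3LYP-D3(BJ)/def2-SVP in the gas phase. For the end structures there is a -10.8 kcal/mol reaction energy between the reactant and the product, each at its lowest located minimum, in electronic energy at M06-2X/def2-TZVP//B3LYP-D3(BJ)/def2-SVP in the gas phase. In electronic energy in the gas phase, the change from B3LYP-D3(BJ)/def2-SVP to M06-2X/def2-TZVP//B3LYP-D3(BJ)/def2-SVP lowers the barrier, counted from the reactant at its lowest located minimum, by 3.0 kcal/mol.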